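Here is the problem as it is set. Consider the step `C[C:6](=[C-:2]/[NH+:3]=[CH:5]/N)[CH3:8]>>C[C:6]#[C:2][NH:3][CH:5](N)[CH3:8]`, in which one molecule rearranges into one molecule. How high is the barrier, and how long are the breaking bond C8-C6 and the forming bond C5-C8 at the transition state? For the convention, what follows is electronic energy at B3LYP-D3/TZVP in the gas phase wherever nothing else is named, with each barrier counted from the reactant as the data set optimised it on its own. The saddle point and the energies, at B3LYP-D3/TZVP, come from the RGD1 data set, which assigned the saddle point to this reaction with a trained classifier and reports no path followed from it at a DFT level; ours, on the data set's geometries, are the bond orders and charges, at B3LYP-D3(BJ)/def2-SVP. The data set lists this step in the opposite direction: the side told here as the reactant is the one that it lists as the product, and the barrier told here is counted from the data set's own energies of the saddle point and of that side.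

Now the solution, and you begin with the drawings alone. In the reactant `C[C:6]([CH3:8])=[C-:2]/[NH+:3]=[CH:5]/N` the carbon C6 bears two methyl groups, and C8 is one of them. C6 is drawn with a double bond to C2, which has a formal negative charge. C2 is bonded to N3, which has a formal positive charge, and N3 is drawn with a double bond to C5. C5 also bears an amino group. In the product `CC#CNC(C)N` no formal charges are drawn.

Which bonds change? C8-C6 breaks. C5-C8 forms. Between C2 and C6 the product is drawn with a triple bond, and between C5 and N3 with a single bond. What you have, then, is a methyl group that sits on C6 in the reactant and on C5 in the product. Which atoms make up the transition state? Count them: C8, C6, C2, N3 and C5, a ring of five atoms.

What would you say about the height of the barrier with only the drawings in hand? The forecaster reasoned that a methyl carbon bridging two carbons would have only a partial bond to either one. It thought that methyl should be the alkyl group least able to stabilise such a bridged arrangement. The forecaster argued that the amino group on C5 would raise the electron density at the receiving carbon and work against delivery of the methyl group. It expected the other methyl group on C6 to offer no special help. The forecaster concluded that the barrier should lie where thermal alkyl shifts usually sit.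

For this case the calculation gives a barrier in electronic energy at B3LYP-D3/TZVP in the gas phase (above the reactant as the data set optimised it on its own) that comes to 50.2 kcal/mol. On the barrier: the blind forecast of 42.0 kcal/mol for the barrier in electronic energy at B3LYP-D3/TZVP in the gas phase (above the reactant as the data set optimised it on its own) lies 8.2 kcal/mol under the calculated value.

How do the two sides stand to each other? The calculation gives a reaction energy in electronic energy at B3LYP-D3/TZVP in the gas phase (between the molecules of the two sides, each as the data set optimised it on its own) that comes to -26.2 kcal/mol. For the way back it gives a 76.4 kcal/mol reverse barrier in electronic energy at B3LYP-D3/TZVP in the gas phase (above the product as the data set optimised it on its own).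

Next, the two lengths. The forecaster expected both partial bonds to be long and roughly balanced. It reasoned that the breaking bond should be slightly the longer of the two because it thought the product the more stable side, but this runs the Hammond postulate backwards: a more stable product points to an earlier transition state, with the breaking bond less stretched.

At the saddle point the calculation finds 2.18 Å for C8-C6 and 2.25 Å for C5-C8 at the transition state. The guess that the breaking bond would be the longer of the two did not hold. On the breaking bond: the forecast of 2.12 Å for C8-C6 is 0.06 Å shorter than the calculated value and counts as a hit. On the forming bond: the forecast of 2.05 Å for C5-C8 is 0.20 Å shorter than the calculated value.

How much bonding does the methyl carbon have to each neighbour there? A word on terms before you look: by bond order is meant the Wiberg bond order in the IAO basis, by charge the IAO charge, at B3LYP-D3(BJ)/def2-SVP on the data set's geometries. The calculation gives C8-C6 with a bond order of 0.42 at the transition state and C5-C8 with a bond order of 0.40. On how far each has come: C8-C6 has made 58% of its change in bond order, and C5-C8 has made 39% of its change in bond order. On the average: the two forming and breaking bonds have made 49% of their change in bond order on average, and this is a central transition state.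

And the backbone of the ring? There the calculation gives C2-C6 with a bond order of 2.26 at the transition state and C5-N3 with a bond order of 1.21. What charge does the bridging methyl carbon have? The calculation shows C8 with a charge of -0.55 e, between C6 with a charge of -0.02 e and C5 with a charge of 0.10 e.

The answer: a barrier of 50.2 kcal/mol in electronic energy at B3LYP-D3/TZVP in the gas phase (above the reactant as the data set optimised it on its own); C8-C6 at 2.18 Å and C5-C8 at 2.25 Å at the transition state.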